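Which atoms of the two reactants join, and which bonds change between them? In `CC[C:2]#[N+:8][CH2-:3]` an ethyl group sits on C2, N8 stands between C2 and C3, and C3 is a methylene end; N8 carries a formal positive charge and C3 a formal negative one. In `c1cncc([C:4]#[CH:1])c1` a pyridine ring sits on C4, attached through the ring carbon meta to the ring nitrogen, and C1 is the terminal alkyne carbon with its one hydrogen. The product is `CC[C:2]1=[N:8][CH2:3][CH:1]=[C:4]1c1cccnc1`. As drawn, from left to right, this step is a 1,3-dipolar cycloaddition of a nitrile ylide to an alkyne.

Two bonds form: C2-C4 joins the ethyl-bearing carbon of the ylide to the pyridine-bearing carbon of the alkyne, and C3-C1 joins the methylene end to the terminal alkyne carbon. C4-C1, a triple bond in the alkyne, is drawn as a double bond in the product. The triple bond from N8 to C2 is drawn as a double bond there too, and both formal charges are absent from the product. The new ring has five members, four carbons and one nitrogen. The ethyl group and the pyridine ring stand on neighbouring ring carbons, C2 and C4, and the hydrogen-bearing C1 lies next to the methylene carbon C3.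

One level serves throughout, B3LYP-D3(BJ)/def2-SVP, and the energies are electronic; no structure was relaxed in a solvent model: each such model acts on the gas-phase geometries as they are; a barrier is counted from the separated molecules. The barrier of this step is 3.2 kcal/mol in the gas phase, 4.1 kcal/mol in a conductor-like polarizable continuum model of toluene, a shift of +0.9 kcal/mol with the change of medium. Across the 305 steps counted in this class, the same change of medium shifts the barrier by +1.0 kcal/mol in the median, and by +0.6 kcal/mol to +1.4 kcal/mol in eight of ten; this step is one of the counted; it lies within that span. With a further step of the class in view, to get the barrier in the conductor-like model of toluene, add 1.0 kcal/mol to the one in the gas phase; the margin on that is 0.4 kcal/mol, the span's greatest distance from the median; the margin speaks of the shift alone and leaves open whether the continuum model is right. Taking this step as the case, 3.2 kcal/mol plus 1.0 kcal/mol is 4.2 kcal/mol; in the conductor-like model of toluene the calculation finds 4.1 kcal/mol; the two lie 0.1 kcal/mol apart, inside the margin; had nothing been added, 0.9 kcal/mol would lie between the two.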